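`CC[N+:7](=[CH2:9])[O-:1].C[C:5](C)=[CH:2]C(F)(F)F`

What has to be made and broken at C9, C2, O1 and C5 in `CC[N+:7](=[CH2:9])[O-:1].C[C:5](C)=[CH:2]C(F)(F)F>>CC[N:7]1[CH2:9][C@@H:2](C(F)(F)F)[C:5](C)(C)[O:1]1`? Read the drawing atom by atom. Two bonds form: C9-C2 and O1-C5 are new. C9-N7 drops to a single bond. C2-C5 drops to a single bond. The drawing shows no bond broken outright. In the left-hand structures N7 bears the formal plus charge and O1 the formal minus charge. The ethyl group stays on N7, the trifluoromethyl group on C2, and the two methyl groups on C5. In the drawn product O1, N7, C9, C2 and C5 make a ring of five atoms.

As drawn, from left to right, this step is a 1,3-dipolar cycloaddition of a nitrone to an alkene.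

Any number for this step needs structures to stand on, so where were they found? The saddle point and the minima on both sides were optimised at B3LYP-D3(BJ)/def2-SVP in gas phase. At the saddle point the reacting atoms form a ring of five atoms, and the transition state is endo, with the trifluoromethyl group as the reference group. Every other level here is a single point on those geometries. A careful reader now has two questions to put. What does going to another level do to the barrier? And how high is the barrier at each level?

One convention has to be fixed ahead of any energy: unless something else is named, an energy here is an electronic energy at B3LYP-D3(BJ)/def2-SVP in the gas phase and a barrier is counted from the separated molecules.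

Take M06-2X/6-31G(d) as the first single point to examine. Going from B3LYP-D3(BJ)/def2-SVP to M06-2X/6-31G(d)//B3LYP-D3(BJ)/def2-SVP, in electronic energy in the gas phase, raises the barrier, counted from the separated molecules, by 1.5 kcal/mol. What of ωB97M-V/def2-TZVP, the second one? Going from B3LYP-D3(BJ)/def2-SVP to ωB97M-V/def2-TZVP//B3LYP-D3(BJ)/def2-SVP, in electronic energy in the gas phase, raises the barrier, counted from the separated molecules, by 6.3 kcal/mol.

Shifts are differences, and a sceptic also wants to see the barriers themselves, level by level. Keeping the structures of the saddle point and of the minima on both sides as B3LYP-D3(BJ)/def2-SVP gave them, the barrier in electronic energy above the separated molecules in the gas phase is 2.3 kcal/mol at B3LYP-D3(BJ)/def2-SVP, 3.8 kcal/mol at M06-2X/6-31G(d) and 8.6 kcal/mol at ωB97M-V/def2-TZVP.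

One question is left: how do the two ends of the step lie against each other at each level? The geometry's own level gives a reaction energy that comes to -33.8 kcal/mol between the separate, relaxed molecules of the two sides, in electronic energy at B3LYP-D3(BJ)/def2-SVP in the gas phase. Next comes a reaction energy that comes to -44.0 kcal/mol between the separate, relaxed molecules of the two sides, in electronic energy at M06-2X/6-31G(d)//B3LYP-D3(BJ)/def2-SVP in the gas phase. The remaining single point brings a reaction energy that comes to -37.5 kcal/mol between the separate, relaxed molecules of the two sides, in electronic energy at ωB97M-V/def2-TZVP//B3LYP-D3(BJ)/def2-SVP in the gas phase.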